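What does it cost to make the one new bond in this step? Let us put it on the board: `c1c(O)cc(OC[CH:7]=[CH2:8])[c:4]c1/C=C1\c2c(NC1=O)cccc2>>c1cccc2NC(=O)/C(=C/c3cc(cc4[c:4]3[C@H:7](CO4)[CH2:8])O)c21`. The drawing shows a closure of a five-membered ring by an aryl radical onto an allyl group.

We read the left side with care. C4 is the ring carbon with the open valence. One neighbour of C4 carries the ether oxygen of the allyl group, and the other neighbour carries the alkene link to the bicycle with the amide in it. The hydroxyl group stands para to C4. From the ether oxygen we count along the chain: a methylene, then C7, then the terminal C8, with a double bond joining C7 and C8.

Now the right side. C7-C4 forms. C8-C7 becomes single. In the product, C8 is a methylene with the open valence, outside the new ring, and C7 is a stereocentre.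

Two questions come from this drawing. How close do C7 and C4 stand at the transition state? And how far has the double bond between C8 and C7 stretched there? We find C7-C4 at 2.36 Å in the transition structure, and C8-C7 measuring 1.34 Å in the transition structure. Beside this we set C8-C7 measuring 1.32 Å at the reactant end and C8-C7 measuring 1.48 Å at the product end of the path. The new bond comes to C7-C4 measuring 1.52 Å at the product end of the path.

Now we turn to the energy of the closure. The origin of both geometries and energies is a neural network potential named OrbMol v2. For the energies, barriers count from the path's first minimum, as gas-phase free energy (298 K, 1 atm, low modes treated after Grimme). How high is the climb? We have a 2.2 kcal/mol barrier. And where does the step come out? The calculation returns a reaction energy that comes to -35.1 kcal/mol between the two end minima. One starting conformer underlies the barrier. The potential was built to copy ωB97M-V/def2-TZVPD.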